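Question: by what path does `[H]/N=[CH:4]\[NH2:1].N=[C:7]=[O:2]>>[H]/N=[C:7](\[O:2]/[CH:4]=N\[H])[NH2:1]` run, and how high is its barrier?

As drawn, C4 carries the amino nitrogen N1, an imine nitrogen and one hydrogen, while C7 stands between O2 and a second imine nitrogen, with a double bond to each. In the structure on the right, O2 links C4 and C7, and N1 sits on C7 beside the imine nitrogen that C7 already had. N1-C7 and C4-O2 form, N1-C4 breaks, and C7-O2 drops to a single bond. The reacting atoms N1, C7, O2 and C4 form a ring of four atoms at the transition state.

From these structures the amino nitrogen N1 would be expected to add easily to the electrophilic carbon C7. The forecaster reasoned that N1-C7 should start to form first. It reasoned that O2 would become nucleophilic only once N1-C7 had developed. The forecaster concluded that C4-O2 would lag behind N1-C7. The forecaster thought that cutting the delocalised N1-C4 bond would be the hard part. It judged that little would compensate for this until C4-O2 was largely made. A strongly asynchronous path in two stages was expected, with a late transition state. The height of the barrier should come from that cleavage and from the enforced four-centre geometry.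

For the path itself, unless something else is named, an energy here is an electronic energy at B3LYP-D3(BJ)/def2-SVP in the gas phase, and a barrier is counted from the complex of the two partners. The bond orders are of Wiberg's kind, in the IAO basis and the charges are IAO charges. The atoms to watch are N1, C7, C4 and O2. 2% into the stretch of the path in which the bonds change, the electronic energy at B3LYP-D3(BJ)/def2-SVP in the gas phase stands at 13.0 kcal/mol above the complex of the two partners; N1-C7 is 2.23 Å long (bond order 0.12), C4-O2 is 2.59 Å long (0.01), N1-C4 is 1.39 Å long (1.12).

Where does the transition state lie? The transition state comes at 57% of the stretch of the path in which the bonds change. The blind forecast that the transition state would be late does not hold: judged by how far the bond changes have come, the transition state is central. At this saddle point the calculation finds a barrier in electronic energy above the complex of the two partners at B3LYP-D3(BJ)/def2-SVP in the gas phase that comes to 49.5 kcal/mol. Beside it stands a barrier in electronic energy above the complex of the two partners at ωB97M-V/def2-TZVP//B3LYP-D3(BJ)/def2-SVP in the gas phase that comes to 50.1 kcal/mol. On the height, the blind forecast of 35.0 kcal/mol for the barrier in electronic energy above the complex of the two partners at B3LYP-D3(BJ)/def2-SVP in the gas phase was 14.5 kcal/mol too low.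

Which of the forming bonds has come further at the transition state? N1-C7 is further along than C4-O2 at the transition state.

Do the bonds change together or one after the other? Along the path N1-C7 changes before N1-C4. N1-C7 is half changed at 32% of the stretch of the path in which the bonds change, and C4-O2 is half changed at 62% of that stretch. As to the sequence of the two forming bonds, the blind forecast that N1-C7 would change before C4-O2 along the path holds: along the path N1-C7 changes before C4-O2. The forecast that the path would run in two stages does not hold: the path runs in one stage.

The bond to look at next is N1-C4, with C4-O2 beside it. 75% into the stretch of the path in which the bonds change, the electronic energy at B3LYP-D3(BJ)/def2-SVP in the gas phase stands at 37.7 kcal/mol above the complex of the two partners; N1-C7 is 1.44 Å long (bond order 0.97), C4-O2 is 1.60 Å long (0.73), N1-C4 is 2.03 Å long (0.22). At 75% of that stretch the path is not yet at its end: the energy there lies 32.8 kcal/mol above the minimum at the product end of the path. For the whole step the calculation gives a 4.9 kcal/mol reaction energy in electronic energy between the minima at the two ends of the path at B3LYP-D3(BJ)/def2-SVP in the gas phase.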